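Question: which bonds have to be made and broken, and between which atoms, in `CC(C)[C:5]1=[C:3](C(C)(C)C)[O:6][C:2](=[O:4])[C:8]1=[O:1]>>CC(C)[C:5]([C:3](C(C)(C)C)=[O:6])=[C:8]=[O:1].[C-:2]#[O+:4]`?

As drawn, from left to right, this step is a loss of carbon monoxide from a furan-2,3-dione to an alpha-oxoketene.

O6-C2 and C2-C8 are the two bonds that break, and no bond forms between atoms that stand unbonded in the reactant. Every other change is a change of order between atoms that are already joined.

The reactant `CC(C)[C:5]1=[C:3](C(C)(C)C)[O:6][C:2](=[O:4])[C:8]1=[O:1]` is a five-membered ring of C5, C3, O6, C2 and C8, and O6 is its one ring oxygen. C2 lies between O6 and C8 and carries O4 by a double bond. C8 lies between C2 and C5 and carries O1 by a double bond, so two carbonyl carbons stand side by side in the ring, joined by C2-C8. C3 and C5 share the carbon-carbon double bond of the ring. C3 bears a tert-butyl group beside its bond to O6, and C5 bears an isopropyl group beside its bond to C8.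

With O6-C2 and C2-C8 broken, C2 leaves the ring with O4 as `[C-:2]#[O+:4]`. C2-O4 rises to a triple bond, with the formal negative charge drawn on C2 and the formal positive charge on O4. The ring is open, and what stays behind is the chain `CC(C)[C:5](=[C:8]=[O:1])[C:3](=[O:6])C(C)(C)C`. O6-C3 rises to a double bond, which makes C3 a ketone carbon bearing the tert-butyl group. C5-C3 drops to a single bond. C8-C5 rises to a double bond, and C8 now carries two double bonds, one to C5 and one to O1, the latter drawn double on both sides of the arrow.

Counted from the reactant at its lowest located minimum; in this class one molecule passes through the saddle point; all at B3LYP-D3(BJ)/def2-SVP in the gas phase, the geometries and harmonic frequencies too.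

Zero-point energy is what a molecule's vibrations keep at absolute zero; a barrier takes in its change from starting point to saddle point.

34.6 kcal/mol in electronic energy, 31.7 kcal/mol with zero-point energy: a correction of -2.9 kcal/mol.

Four in five of 313 counted reactions of the class show a correction from -3.0 kcal/mol to -2.5 kcal/mol, median -2.8 kcal/mol.

A margin of 0.3 kcal/mol around the electronic barrier less 2.8 kcal/mol took in at least four in five of these reactions: keep it for a further reaction.

Here: 34.6 kcal/mol less 2.8 kcal/mol leaves 31.8 kcal/mol, against 31.7 kcal/mol computed: 0.1 kcal/mol apart, inside the margin.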